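Take the two partners as a chemist draws them. `CCC[C:2]#[N+:5][S-:3]` is a nitrile sulfide: a propyl chain sits on C2, C2 carries a triple bond to N5, and N5 is joined to S3 at the open end. N5 bears the formal plus charge and S3 the formal minus charge, so this partner offers a run of three atoms, carbon, nitrogen, sulfur, with the chain on the carbon end. `c1cc([C:6]#[CH:1])co1` is a terminal alkyne on a furan ring. The furan, a five-membered ring with one oxygen, is attached to C6 through a ring carbon that is not next to the oxygen. C1, at the other end of the triple bond, carries a hydrogen and nothing else. So the alkyne has one substituted end and one bare end, and the three-atom unit has a carbon end and a sulfur end to offer.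

The reaction as drawn is `CCC[C:2]#[N+:5][S-:3].c1cc([C:6]#[CH:1])co1>>CCC[c:2]1[n:5][s:3][c:6](-c2ccoc2)[cH:1]1`.

Read the atoms across the arrow. The carbon end of the three-atom unit, C2, meets the bare end of the alkyne, C1, and the sulfur end, S3, meets the carbon that bears the furan, C6. Two bonds form, C2-C1 and S3-C6, and nothing breaks. The product `CCCc1cc(-c2ccoc2)sn1` is a five-membered ring of three carbons, one nitrogen and one sulfur, with nitrogen and sulfur side by side. The propyl chain stands on the ring carbon next to nitrogen, the furan stands on the ring carbon next to sulfur, and the one ring hydrogen sits on the carbon between those two. The formal charges of the first partner are gone as drawn, and so are both triple bonds. Anyone planning this ring closure now asks how high its barrier stands.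

No structure was relaxed in a solvent: each number there rests on single points at the gas-phase geometries and is set against the gas phase; energies are electronic, at B3LYP-D3(BJ)/def2-SVP, the barrier counted from the complex of the two partners; 0.5 kcal/mol or less counts as about the same. For the joining of these two partners, the calculation gives a barrier of 15.1 kcal/mol in the gas phase. Both ends of the alkyne keep what they carried: C6 its furan, C1 its hydrogen. For acetonitrile, the conductor-like model raises the barrier by 0.9 kcal/mol; SMD raises it by 0.9 kcal/mol. For toluene, the conductor-like model raises the barrier by 0.4 kcal/mol; SMD raises it by 0.7 kcal/mol: the first counts as about the same as in the gas phase. In the conductor-like model the barrier comes out about the same in acetonitrile and in toluene: 0.5 kcal/mol apart. Charges are IAO charges. The labelled atoms are, as drawn, C2, N5 and S3 of the nitrile sulfide and C6 and C1 of the alkyne; C2-C1 and S3-C6 form at them, and C2-N5 and C1-C6, triple as drawn in the partners, become ring bonds. The labelled atoms bear about as much charge, whatever its sign, at the transition state as at the reactant end of the path. Take 100 steps computed alike whose labelled atoms bear about as much charge, signs aside, at the transition state: acetonitrile in the conductor-like model lowers the barrier in 48 of them, leaves it about the same in 35 and raises it in 17; this step is among the 17 with the higher barrier; in SMD acetonitrile raises this step's barrier.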